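The forecaster thought at once of a hydrogen shift inside a small ring. Let me set up the structures myself before I retell the rest.

The reactant is `[H]/N=[CH:1]/[O:9][CH:8]=O`. C1 carries H1 and is double-bonded to nitrogen. O9 sits between C1 and C8. C8 is the formyl carbon, with its own hydrogen and its own carbonyl oxygen. The products are `O=[CH2:8]` and `N=[C:1]=[O:9]`. I compare the two sides bond by bond. C1-H1 breaks. C8-H1 forms. C8-O9 breaks. The reacting atoms C1, H1, C8 and O9 make a ring of four atoms at the saddle point. One molecule on the left, two on the right. That much is plain reading.

Now the forecast. The forecaster pictured the step as a hydride shift from the imine carbon onto the formyl carbon. It reasoned that a four-membered ring would give the moving hydrogen poor orbital overlap. It thought that cleaving a carbon-oxygen single bond in the same step would add to the cost. The forecaster argued that the nitrogen lone pair could steady positive character on the carbon giving up the hydrogen. It reasoned that the carbonyl oxygen should help the formyl carbon accept the hydrogen, and that both effects would keep the barrier from being larger still. On geometry, the forecaster expected the old bond to hydrogen to be stretched but still present. It expected the carbon-oxygen bond to be elongated to somewhere between a single bond and full separation. The forecaster concluded that such a saddle point should be central.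

Now the calculation. Geometry comes before energy. For the four-membered ring the calculation gives 1.46 Å for C8-H1 and 1.33 Å for C1-H1 and 1.88 Å for C8-O9 at the transition state. I ask which carbon holds H1 closer, and C1-H1 at the transition state, 1.33 Å, is shorter than C8-H1, 1.46 Å.

Next question: how far has each bond come? I need a definition: charges are IAO charges and bond orders are Wiberg bond orders in the IAO basis, at B3LYP-D3(BJ)/def2-SVP on the data set's geometries. The calculation gives C8-H1 with a bond order of 0.36 at the transition state, C1-H1 with a bond order of 0.47 and C8-O9 with a bond order of 0.38. The fourth side of the ring is C1-O9 with a bond order of 1.38. In shares of change: C8-H1 has made 39% of its change in bond order, C1-H1 has made 48% of its change in bond order, and C8-O9 has made 64% of its change in bond order. For the carbon-oxygen cleavage against the new bond: at the transition state, C8-H1 is less advanced than C8-O9. Against the old bond to hydrogen: at the transition state, C1-H1 is less advanced than C8-O9. As one figure for the ring, on average the three forming and breaking bonds stand at 50% of their change in bond order at the transition state.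

A look at the charges, to see what kind of hydrogen this is. The calculation puts 0.03 e on H1 and 0.37 e on C1. The other two ring atoms carry -0.42 e on O9 and 0.30 e on C8.

Now the energies. The convention: barriers are counted from the reactant as the data set optimised it on its own; unless something else is named they are given in electronic energy, in the gas phase, at B3LYP-D3/TZVP. The energies are the RGD1 data set's own, at B3LYP-D3/TZVP; the set assigned the saddle point to this reaction with a trained classifier and reports no path followed from it at a DFT level; bond orders and charges are ours, at B3LYP-D3(BJ)/def2-SVP on the data set's geometries. For the forward step the calculation gives a barrier of 60.9 kcal/mol in electronic energy at B3LYP-D3/TZVP in the gas phase (above the reactant as the data set optimised it on its own). For the balance of the two sides it gives a reaction energy of 6.5 kcal/mol in electronic energy at B3LYP-D3/TZVP in the gas phase (between the molecules of the two sides, each as the data set optimised it on its own). For the way back it gives a reverse barrier of 54.4 kcal/mol in electronic energy at B3LYP-D3/TZVP in the gas phase (above the separate products, each as the data set optimised it on its own).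

I go through the guesses one at a time. On the bond that gives up the hydrogen: the blind forecast of 1.35 Å for C1-H1 at the transition state came out 0.02 Å too long, which counts as a hit. On the bond between the formyl carbon and the bridging oxygen: the forecast of 1.90 Å for C8-O9 came out 0.02 Å too long, which counts as a hit. On the look of the saddle point: the blind forecast that the transition state would be central holds: this is a central transition state. On the height: the blind forecast of 50.0 kcal/mol for the barrier in electronic energy at B3LYP-D3/TZVP in the gas phase (above the reactant as the data set optimised it on its own) came out 10.9 kcal/mol too low.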